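Start with what is drawn, before any number: `OC/[C:9](=[CH:8]\CCC[CH:1]=[CH2:7])[CH:5]=[CH2:6]>>OC[C:9]1=[CH:5][CH2:6][CH2:7][C@H:1]2CCC[C@H:8]21`. C9 carries the hydroxymethyl group and stands between two double bonds, C8-C9 and C5-C6. C6 is a terminal methylene end. C8 carries a tether of three methylene groups, and this tether leads to C1, which is double-bonded to the terminal C7. Two bonds must form, C8-C1 and C6-C7. C9-C5 rises to a double bond, while C8-C9, C5-C6 and C1-C7 each drop to a single bond. The product has a six-membered ring fused to a five-membered ring. The step drawn here, read from left to right, is an intramolecular Diels-Alder reaction. At the saddle point, the ring fusion is cis.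

What has to be known next? How high is the barrier, what separates reactant from product in energy, and what does each number owe to the level that produced it? First, the origin of the structures: the saddle point and the minima on both sides were optimised at B3LYP-D3(BJ)/def2-SVP, and each other level here is a single point on them. Unless the sentence names something else, read every energy as electronic energy at B3LYP-D3(BJ)/def2-SVP in the gas phase and every barrier as measured from the reactant at its lowest located minimum. The calculation finds a barrier that comes to 22.9 kcal/mol in electronic energy above the reactant at its lowest located minimum at B3LYP-D3(BJ)/def2-SVP in the gas phase. For the whole step, it gives a reaction energy that comes to -36.0 kcal/mol in electronic energy between the reactant and the product, each at its lowest located minimum at B3LYP-D3(BJ)/def2-SVP in the gas phase.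

What does B3LYP/def2-SVP make of the same structures? It yields a barrier that comes to 26.7 kcal/mol in electronic energy above the reactant at its lowest located minimum at B3LYP/def2-SVP//B3LYP-D3(BJ)/def2-SVP in the gas phase. In electronic energy in the gas phase, the change from B3LYP-D3(BJ)/def2-SVP to B3LYP/def2-SVP//B3LYP-D3(BJ)/def2-SVP raises the barrier, counted from the reactant at its lowest located minimum, by 3.8 kcal/mol. The step then comes with a reaction energy that comes to -34.8 kcal/mol in electronic energy between the reactant and the product, each at its lowest located minimum at B3LYP/def2-SVP//B3LYP-D3(BJ)/def2-SVP in the gas phase.

Now keep the functional of the geometry and change the basis set: what does B3LYP-D3(BJ)/def2-TZVP give? On the same geometries it yields a barrier that comes to 25.4 kcal/mol in electronic energy above the reactant at its lowest located minimum at B3LYP-D3(BJ)/def2-TZVP//B3LYP-D3(BJ)/def2-SVP in the gas phase. In electronic energy in the gas phase, the change from B3LYP-D3(BJ)/def2-SVP to B3LYP-D3(BJ)/def2-TZVP//B3LYP-D3(BJ)/def2-SVP raises the barrier, counted from the reactant at its lowest located minimum, by 2.5 kcal/mol. The step comes with a reaction energy that comes to -30.3 kcal/mol in electronic energy between the reactant and the product, each at its lowest located minimum at B3LYP-D3(BJ)/def2-TZVP//B3LYP-D3(BJ)/def2-SVP in the gas phase.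

Next, keep the basis set of the geometry and change the functional: what does PBE0-D3(BJ)/def2-SVP give? The answer is a barrier that comes to 20.8 kcal/mol in electronic energy above the reactant at its lowest located minimum at PBE0-D3(BJ)/def2-SVP//B3LYP-D3(BJ)/def2-SVP in the gas phase. In electronic energy in the gas phase, the change from B3LYP-D3(BJ)/def2-SVP to PBE0-D3(BJ)/def2-SVP//B3LYP-D3(BJ)/def2-SVP lowers the barrier, counted from the reactant at its lowest located minimum, by 2.1 kcal/mol. For the whole step there is a reaction energy that comes to -46.7 kcal/mol in electronic energy between the reactant and the product, each at its lowest located minimum at PBE0-D3(BJ)/def2-SVP//B3LYP-D3(BJ)/def2-SVP in the gas phase.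

Two levels remain, one functional with two basis sets. What does M06-2X/6-311+G(d,p) give? On those geometries it yields a barrier that comes to 26.6 kcal/mol in electronic energy above the reactant at its lowest located minimum at M06-2X/6-311+G(d,p)//B3LYP-D3(BJ)/def2-SVP in the gas phase. In electronic energy in the gas phase, the change from B3LYP-D3(BJ)/def2-SVP to M06-2X/6-311+G(d,p)//B3LYP-D3(BJ)/def2-SVP raises the barrier, counted from the reactant at its lowest located minimum, by 3.7 kcal/mol. The step comes with a reaction energy that comes to -37.5 kcal/mol in electronic energy between the reactant and the product, each at its lowest located minimum at M06-2X/6-311+G(d,p)//B3LYP-D3(BJ)/def2-SVP in the gas phase.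

And M06-2X/def2-TZVP? Here the calculation finds a barrier that comes to 27.7 kcal/mol in electronic energy above the reactant at its lowest located minimum at M06-2X/def2-TZVP//B3LYP-D3(BJ)/def2-SVP in the gas phase. In electronic energy in the gas phase, the change from B3LYP-D3(BJ)/def2-SVP to M06-2X/def2-TZVP//B3LYP-D3(BJ)/def2-SVP raises the barrier, counted from the reactant at its lowest located minimum, by 4.8 kcal/mol. The last entry for the whole step is a reaction energy that comes to -36.0 kcal/mol in electronic energy between the reactant and the product, each at its lowest located minimum at M06-2X/def2-TZVP//B3LYP-D3(BJ)/def2-SVP in the gas phase.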